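A: The problem as set. Given the step `OC(C[N:1]=[O:9])[C:4](O)([OH:3])[CH3:8]>>OC(C[N:1]([OH:9])[CH3:8])[C:4](O)=[O:3]`, how high is the barrier, and where between the two sides does the transition state lie? The convention: the level is B3LYP-D3/TZVP in the gas phase and the energies are given in electronic energy, unless something else is named; a barrier is counted from the reactant as the data set optimised it on its own. The energies are the RGD1 data set's own, at B3LYP-D3/TZVP; the set assigned the saddle point to this reaction with a trained classifier and reports no path followed from it at a DFT level; bond orders and charges are ours, at B3LYP-D3(BJ)/def2-SVP on the data set's geometries.

B: Read the structures for me.

A: In the reactant `[CH3:8][C:4](O)([OH:3])C(O)C[N:1]=[O:9]`, C4 carries two hydroxyl groups and the methyl carbon C8. A nitroso group sits two carbons further along the chain. In the product `[CH3:8][N:1]([OH:9])CC(O)[C:4](=[O:3])O`, C4 is the carbon of a carboxylic acid group, and N1 bears both the methyl group and a hydroxyl group.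

B: Which bonds, then?

A: C8-C4 breaks and C8-N1 forms. O3-H3 breaks and O9-H3 forms. C4-O3 rises to a double bond and N1-O9 drops to a single bond. The reacting atoms C4, O3, H3, O9, N1 and C8 close a ring of six atoms at the transition state.

B: What would one say about the height from the drawings alone?

A: The forecaster reasoned that the methyl transfer should be the hard part. It pictured C8 bound to both partners at once, as in a displacement at a saturated carbon. The forecaster thought an alkyl carbon a poor migrating group compared with hydrogen. It also expected the making of the acid group to put the product below the reactant. The forecaster concluded that the barrier should be high all the same.

B: And the calculation?

A: It gives a 62.0 kcal/mol barrier in electronic energy at B3LYP-D3/TZVP in the gas phase (above the reactant as the data set optimised it on its own). On the barrier: the blind forecast of 55.0 kcal/mol for the barrier in electronic energy at B3LYP-D3/TZVP in the gas phase (above the reactant as the data set optimised it on its own) was 7.0 kcal/mol too low.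

B: What of the two sides against each other?

A: The calculation gives a reaction energy in electronic energy at B3LYP-D3/TZVP in the gas phase (between the molecules of the two sides, each as the data set optimised it on its own) that comes to -25.2 kcal/mol. For the back reaction it gives an 87.2 kcal/mol reverse barrier in electronic energy at B3LYP-D3/TZVP in the gas phase (above the product as the data set optimised it on its own).

B: Now the geometry. What did the forecaster say of the methyl carbon and of the proton?

A: The forecaster expected long partial bonds on both sides of C8. It reasoned that the acid is complete only once the methyl group has left, so the proton should be less advanced than the heavy atoms. The forecaster therefore pictured O9-H3 as a long partial bond.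

B: The lengths?

A: The saddle point of the calculation shows lengths of 2.22 Å for C8-N1 and 1.36 Å for O9-H3 and 2.29 Å for C8-C4 and 1.09 Å for O3-H3 at the transition state. On the breaking carbon-carbon bond: the forecast of 2.15 Å for C8-C4 was 0.14 Å too short, which counts as a hit. On the new bond to the proton: the forecast of 1.30 Å for O9-H3 was 0.06 Å too short, which counts as a hit.

B: Lengths of unlike bonds are hard to set side by side. How far has each bond changed?

A: For that, a definition: charges are IAO charges and bond orders are Wiberg bond orders in the IAO basis, at B3LYP-D3(BJ)/def2-SVP on the data set's geometries. On the methyl carbon: C8-C4 has made 66% of its change in bond order at the transition state, and C8-N1 has made 39% of its change in bond order. On the proton: O9-H3 has made 33% of its change in bond order, and O3-H3 has made 33% of its change in bond order.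

B: Which comparisons does the calculation allow?

A: Around C8: at the transition state, C8-C4 is further along than C8-N1. Against the proton: at the transition state, C8-C4 is further along than O9-H3, and at the transition state, O3-H3 is less advanced than C8-C4. For the two bonds to H3: at the transition state, O9-H3 and O3-H3 are about equally far along.

B: Does the methyl carbon carry charge while it sits between C4 and N1?

A: The calculation gives a charge of -0.55 e on C8 at the transition state, beside a charge of 0.47 e on C4 and a charge of 0.01 e on N1.

B: And the position overall?

A: Over the four bonds: on average the four forming and breaking bonds stand at 42% of their change in bond order. On the position: the saddle point is central.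

Answer: a barrier of 62.0 kcal/mol in electronic energy at B3LYP-D3/TZVP in the gas phase (above the reactant as the data set optimised it on its own); a central transition state.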